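Reacting atoms and their neighbours first, straight from the drawing: `O=c1o[cH:3][cH:1][cH:8][cH:5]1.CC(=O)/[CH:9]=[CH:4]/C(F)(F)F>>CC(=O)[C@H:9]1[C@@H:5]2C(=O)O[C@@H:3]([CH:1]=[CH:8]2)[C@@H:4]1C(F)(F)F`. C3 carries the ring oxygen, C5 is attached to the ring carbonyl carbon, and C1 and C8 each bear one hydrogen. On the other molecule, C9 carries the acetyl group and C4 the trifluoromethyl group, and these two groups stand trans across C9-C4. As drawn, from left to right, this step is a Diels-Alder reaction of a 2-pyrone with an alkene.

The pyrone `O=c1[cH:5][cH:8][cH:1][cH:3]o1` is a six-membered ring made of the ring oxygen, the carbonyl carbon and the four carbons C3, C1, C8 and C5, drawn with double bonds at C1-C3 and C5-C8 and a single bond at C8-C1. The alkene `CC(=O)/[CH:9]=[CH:4]/C(F)(F)F` is a methyl ketone with its carbon-carbon double bond, C9-C4, directly on the carbonyl carbon. Two bonds form: C5-C9 joins the carbon beside the ring carbonyl to the acetyl-bearing carbon, and C3-C4 joins the carbon beside the ring oxygen to the trifluoromethyl-bearing carbon. C1-C3, C5-C8 and C9-C4 each drop to a single bond, and C8-C1 rises to a double bond. In the product `CC(=O)[C@@H:9]1[C@@H:4](C(F)(F)F)[C@@H:3]2[CH:1]=[CH:8][C@H:5]1C(=O)O2`, a new six-membered carbocycle runs through C3, C1, C8, C5, C9 and C4, and the ring carbonyl carbon and ring oxygen now form a bridge between C5 and C3. C3, C5, C9 and C4 each keep one hydrogen and are now bonded to four atoms.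

The geometries come from B3LYP-D3(BJ)/def2-SVP; the barriers, electronic energies in the gas phase, count from the separated molecules. From B3LYP-D3(BJ)/def2-SVP to ωB97M-V/def2-TZVP this step's barrier goes from 10.8 kcal/mol to 16.0 kcal/mol: by +5.2 kcal/mol. That move has a median of +4.7 kcal/mol in its class (180 steps computed alike) and runs from +3.9 kcal/mol to +6.2 kcal/mol in eight of ten: this step lies inside that span. An estimate for a next step of the class computed alike: its barrier at B3LYP-D3(BJ)/def2-SVP and the class's median on top, 1.5 kcal/mol either way, for the barrier at ωB97M-V/def2-TZVP; eight of ten or more of the counted steps bear that out. Taken as it is, this step's barrier at B3LYP-D3(BJ)/def2-SVP misses the one at ωB97M-V/def2-TZVP by 5.2 kcal/mol; adding the median gives 15.5 kcal/mol and leaves 0.5 kcal/mol: within the allowance. This step is one of the 180 steps counted.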